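The reactant `O=[C:9]([C:6]#[N:5])[CH:4]=[O:8]` is a short chain. C9 is a ketone carbon that carries its own oxygen, the cyano group made of C6 and N5, and the aldehyde carbon C4. C4 bears the hydrogen H4 and the oxygen O8. The products are `O=[C:9]=[C:6]=[NH:5]` and carbon monoxide, `[O+:8]#[C-:4]`.

Which bonds must change? H4 leaves the aldehyde carbon and ends on the nitrogen of the cyano group. In labels, C4-H4 breaks and N5-H4 forms. The aldehyde carbon also leaves the chain, which means that C4-C9 breaks. The atoms H4, C4, C9, C6 and N5 make up a ring of five atoms at the transition state.

What would one expect from the structures alone? The forecaster reasoned that the linear cyano group would have to bend before N5 could accept the hydrogen. It thought that the aldehyde bond to hydrogen should be strong. The forecaster judged that nothing in the molecule would stabilise the transition state strongly, so it expected a high barrier. On timing, the forecaster expected the hydrogen transfer to lead, with the departure of carbon monoxide expected to be completed afterwards. The forecaster pictured a path that would run in two stages through a single transition state. It reasoned that the transition state should sit late, since the bond to nitrogen and the reorganisation of the heavy atoms would both have come a long way there.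

Two conventions are needed for following the path. On the energies, barriers are counted from the minimum at the reactant end of the path; unless something else is named they are given in electronic energy, in the gas phase, at B3LYP-D3(BJ)/def2-SVP. On the bonds, by bond order is meant the Wiberg bond order in the IAO basis.

Where does the hydrogen stand in the middle of the stretch, and what has become of the link between the two carbonyl carbons? The calculation gives a point there: at 49% of the stretch of the path in which the bonds change the electronic energy at B3LYP-D3(BJ)/def2-SVP in the gas phase is 36.0 kcal/mol above the minimum at the reactant end of the path, with N5-H4 at 1.43 Å (bond order 0.27), C4-H4 at 1.28 Å (0.62), C4-C9 at 1.97 Å (0.51).

Where is the top of the path? According to the calculation, the transition state lies at 56% of the stretch of the path in which the bonds change. On its position, the blind forecast that the transition state would be late holds: judged by how far the bond changes have come, the transition state is late.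

How high is the top? The calculation gives a barrier of 39.1 kcal/mol in electronic energy above the minimum at the reactant end of the path at B3LYP-D3(BJ)/def2-SVP in the gas phase. A second level on the same geometry gives a barrier of 42.1 kcal/mol in electronic energy above the minimum at the reactant end of the path at ωB97M-V/def2-TZVP//B3LYP-D3(BJ)/def2-SVP in the gas phase. On the height, the blind forecast of 52.0 kcal/mol for the barrier in electronic energy above the minimum at the reactant end of the path at B3LYP-D3(BJ)/def2-SVP in the gas phase came out 12.9 kcal/mol too high.

Do the three bonds change one after the other? The calculation locates each of them on the path. For the new bond to nitrogen, N5-H4 reaches half of its change at 53% of the stretch of the path in which the bonds change. For the old bond to hydrogen, C4-H4 reaches half of its change at 53% of that stretch. For the bond between the carbons, C4-C9 reaches half of its change at 52% of that stretch. On the sequence, the blind forecast that N5-H4 would change before C4-C9 along the path stays open: the calculation does not settle it. On the shape of the path, the forecast that the path would run in two stages does not hold: the path has a single stage.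

What remains to look at is the product end of the stretch, where the hydrogen sits on nitrogen and carbon monoxide moves off. The calculation finds that at 98% of the stretch of the path in which the bonds change the electronic energy at B3LYP-D3(BJ)/def2-SVP in the gas phase is 34.3 kcal/mol above the minimum at the reactant end of the path, with N5-H4 at 1.05 Å (bond order 0.80), C4-H4 at 2.06 Å (0.08), C4-C9 at 2.45 Å (0.12).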